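How high is the barrier of this step, and how does the number vary with the kind of energy and with the starting point of the count?

In `Clc1ccccc1[N:1]=[N+:7]=[N-:2].CO/[CH:8]=[CH:6]/C#N>>CO[C@@H:8]1[N:2]=[N:7][N:1](c2ccccc2Cl)[C@H:6]1C#N`, N1 of the azide carries the chlorophenyl ring, N7 stands in the middle of the azide chain, and the terminal N2 carries no substituent. On the alkene, C6 bears the cyano group and C8 bears the methoxy group. N1-C6 forms and N2-C8 forms. N1-N7 drops to a single bond and C6-C8 drops to a single bond. The product holds a five-membered ring of N1, N7, N2, C8 and C6.

As drawn, from left to right, this step is a 1,3-dipolar cycloaddition of an azide to an alkene.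

From the structures one would expect the methoxy group on C8 and the cyano group on C6 to act as a push-pull pair that eases the step compared with an unactivated alkene. The forecaster reasoned that the azide and the alkene each trade one pi bond for a sigma bond, and that the product should therefore lie clearly below the reactants.

Unless something else is named, barriers are counted from the separated molecules and given in electronic energy, in the gas phase, at ωB97M-V/def2-TZVP//B3LYP-D3(BJ)/def2-SVP. The calculation finds a 22.9 kcal/mol barrier above the separated molecules, in electronic energy at ωB97M-V/def2-TZVP//B3LYP-D3(BJ)/def2-SVP in the gas phase. The blind forecast of 17.0 kcal/mol for the barrier in electronic energy above the separated molecules at ωB97M-V/def2-TZVP//B3LYP-D3(BJ)/def2-SVP in the gas phase was 5.9 kcal/mol too low.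

Now the kind of energy. Zero-point energy comes next, with a 23.3 kcal/mol barrier above the separated molecules, in electronic energy with zero-point energy at ωB97M-V/def2-TZVP//B3LYP-D3(BJ)/def2-SVP in the gas phase. The thermal terms of enthalpy bring a 22.9 kcal/mol barrier above the separated molecules, in enthalpy at ωB97M-V/def2-TZVP//B3LYP-D3(BJ)/def2-SVP in the gas phase. The step to free energy brings a 35.4 kcal/mol barrier above the separated molecules, in free energy (harmonic, 1 atm) at ωB97M-V/def2-TZVP//B3LYP-D3(BJ)/def2-SVP in the gas phase. Treating the low modes separately brings a 36.7 kcal/mol barrier above the separated molecules, in free energy (low modes after Grimme, 1 atm) at ωB97M-V/def2-TZVP//B3LYP-D3(BJ)/def2-SVP in the gas phase.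

The standard state says to which concentration a free energy refers, and for dissolved molecules that is the molar concentration in place of a fixed gas pressure. On that footing the calculation arrives at a 34.9 kcal/mol barrier above the separated molecules, in free energy (low modes after Grimme, 1 M) at ωB97M-V/def2-TZVP//B3LYP-D3(BJ)/def2-SVP in the gas phase. The harmonic treatment stands at a 33.5 kcal/mol barrier above the separated molecules, in free energy (harmonic, 1 M) at ωB97M-V/def2-TZVP//B3LYP-D3(BJ)/def2-SVP in the gas phase.

All of these figures start from the separated molecules. The other zero is the complex that the two partners form, the minimum at the reactant end of the path. From there the step faces a 28.6 kcal/mol barrier above the complex of the two partners, in electronic energy at ωB97M-V/def2-TZVP//B3LYP-D3(BJ)/def2-SVP in the gas phase. The count with the low modes treated separately comes to a 30.1 kcal/mol barrier above the complex of the two partners, in free energy (low modes after Grimme, 1 atm) at ωB97M-V/def2-TZVP//B3LYP-D3(BJ)/def2-SVP in the gas phase.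

Last comes where the step leads. The path closes with a reaction energy of -16.7 kcal/mol between the minima at the two ends of the path, in electronic energy at ωB97M-V/def2-TZVP//B3LYP-D3(BJ)/def2-SVP in the gas phase. The geometry level shows a reaction energy of -8.3 kcal/mol between the minima at the two ends of the path, in electronic energy at B3LYP-D3(BJ)/def2-SVP in the gas phase. The two sides show a reaction energy of -23.2 kcal/mol between the separate, relaxed molecules of the two sides, in electronic energy at ωB97M-V/def2-TZVP//B3LYP-D3(BJ)/def2-SVP in the gas phase. The blind forecast of -30.0 kcal/mol for the reaction energy in electronic energy between the separate, relaxed molecules of the two sides at ωB97M-V/def2-TZVP//B3LYP-D3(BJ)/def2-SVP in the gas phase was 6.8 kcal/mol too low.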